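Let us start from the board: `CC(C)(C)[N:9]=[N+:2]=[N-:3].C[C:6]#[CH:7]>>CC(C)(C)[n:9]1[n:2][n:3][c:6](C)[cH:7]1`. N9 carries the tert-butyl group and stands at one end of the three-nitrogen chain, N2 sits in the middle with the plus charge as drawn, and N3 stands at the other end with the minus charge and no group on it. On the other molecule, C6 carries the methyl group and C7 carries a hydrogen. The step drawn here, read from left to right, is a 1,3-dipolar cycloaddition of an azide to an alkyne. Partner A is `CC(C)(C)[N:9]=[N+:2]=[N-:3]`, which bears N2, N3 and N9, and partner B is `[CH:7]#[C:6]C`, which bears C6 and C7.

Two bonds form, N9-C7 and N3-C6, and no bond breaks as drawn. The product is a ring of five atoms. N9 keeps the tert-butyl group and C6 keeps the methyl group, so the two groups end up on ring atoms that are joined through C7.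

A note on terms for the board: by bond order is meant the Wiberg bond order in the IAO basis, by charge the IAO charge, at B3LYP-D3(BJ)/def2-SVP.

What should this step look like from the structures alone? The forecaster reasoned that partner A had to bend and partner B had to distort before the new bonds could form. It judged that this distortion cost would dominate the barrier. On the two new bonds, the forecaster mistook N3 for the more nucleophilic end of the chain, which in an azide is the substituted nitrogen, here N9, and so thought that N9 would be the less reactive end. It also expected the tert-butyl group on N9 to impede the approach to C7. One would then expect N3-C6 to be the shorter bond at the transition state and further along, with N9-C7 lagging.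

Now let us go to the saddle point itself. The optimised structure has lengths of 2.19 Å for N9-C7 and 2.17 Å for N3-C6 at the transition state. The forecast of 2.30 Å for N9-C7 is 0.11 Å longer than the calculated value and counts as a hit. As for the other forming bond, the forecast of 2.15 Å for N3-C6 is 0.02 Å shorter than the calculated value and counts as a hit.

How far has each bond come? We read a bond order of 0.29 for N9-C7 and a bond order of 0.30 for N3-C6. N9-C7 has made 23% of its change in bond order, and N3-C6 has made 22% of its change in bond order. The pair carries a synchronicity of 0.99 at the transition state. The blind forecast that N3-C6 would be further along than N9-C7 at the transition state does not hold: at the transition state, N9-C7 and N3-C6 are about equally far along. Inside the partners we find a bond order of 1.47 for N9-N2 at the transition state, a bond order of 2.10 for N2-N3 and a bond order of 2.53 for C7-C6. The saddle point is early, and along the path the bonds change in one stage.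

How high is the climb to this point? The setting, unless another is named: electronic energy, B3LYP-D3(BJ)/def2-TZVP//B3LYP-D3(BJ)/def2-SVP, the gas phase, with a barrier measured from the complex of the two partners. On that footing the calculation gives a barrier of 22.3 kcal/mol above the complex of the two partners, in electronic energy at B3LYP-D3(BJ)/def2-TZVP//B3LYP-D3(BJ)/def2-SVP in the gas phase. The blind forecast of 23.0 kcal/mol for the barrier in electronic energy above the complex of the two partners at B3LYP-D3(BJ)/def2-TZVP//B3LYP-D3(BJ)/def2-SVP in the gas phase lies 0.7 kcal/mol over the calculated value and counts as a hit.

What does it cost to bend each partner into shape? The electronic distortion energy of partner A at B3LYP-D3(BJ)/def2-SVP in the gas phase, 19.4 kcal/mol, is larger than that of partner B, 8.4 kcal/mol. Against that stands an electronic interaction energy of -12.1 kcal/mol between the two distorted partners at the transition state at B3LYP-D3(BJ)/def2-SVP in the gas phase. And which orbital pairing lies closer across the two partners? The gap from the HOMO of partner B to the LUMO of partner A at B3LYP-D3(BJ)/def2-SVP, 6.6 eV, is smaller than the gap from the HOMO of partner A to the LUMO of partner B at B3LYP-D3(BJ)/def2-SVP, 8.2 eV.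

Where does the step end? The finished ring has N9-C7 at 1.36 Å at the product end of the path and N3-C6 at 1.36 Å. The whole step comes out with a reaction energy that comes to -61.7 kcal/mol between the minima at the two ends of the path, in electronic energy at B3LYP-D3(BJ)/def2-TZVP//B3LYP-D3(BJ)/def2-SVP in the gas phase.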